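What happens at the bonds in the step `C[SiH2:5][CH2:2]/[CH:4]=[CH:8]/c1cccc(Cl)c1>>C[SiH2:5][C@@H:8](c1cccc(Cl)c1)[CH:4]=[CH2:2]`, and how high is its barrier?

On the left, Si5 carries a methyl group and two hydrogens, and it is bonded to the methylene carbon C2. C2 is joined to C4, and C4 is double-bonded to C8. C8 bears one hydrogen and a phenyl ring with a chlorine in the meta position. On the right, Si5 keeps its methyl group and two hydrogens but sits on C8, next to that ring, and C2 has become a terminal methylene carbon. As drawn, from left to right, this step is a 1,3-silyl shift of an allylsilane.

The drawing asks for one new bond and one lost bond: Si5-C8 forms and Si5-C2 breaks. In the same step, C2-C4 rises to a double bond and C4-C8 drops to a single bond. Three questions stay open. How far is silicon from each end carbon at the saddle point? Which of its two bonds has changed further by then? And where does that structure lie between reactant and product?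

The bond to be broken starts from an Si5-C2 distance of 1.91 Å at the reactant end of the path, and the new bond ends at an Si5-C8 distance of 1.92 Å at the product end of the path. Between these two ends, Si5-C8 at the transition state, 2.36 Å, is shorter than Si5-C2, 2.47 Å. Distances alone leave the progress of each bond open, so bond orders come next. Bond orders are Wiberg bond orders in the IAO basis and charges are IAO charges, at B3LYP-D3(BJ)/def2-SVP. The saddle point has a bond order of 0.22 for Si5-C8 at the transition state and a bond order of 0.19 for Si5-C2. In terms of progress, Si5-C8 has made 24% of its change in bond order, and Si5-C2 has made 81% of its change in bond order. Along the path Si5-C8 lags behind Si5-C2. In the carbon chain, the optimised structure has a bond order of 1.35 for C2-C4 at the transition state and a bond order of 1.21 for C4-C8. As for position, on average the two forming and breaking bonds stand at 52% of their change in bond order, and this is a central transition state. Along the path the bonds change in one stage, with a synchronicity of 0.46 at the transition state.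

How does charge move as silicon travels? The calculation places a charge of 0.80 e on Si5 at the reactant end of the path and a charge of 0.90 e on Si5 at the transition state. Beside these stand a charge of -0.16 e on C8 at the reactant end of the path and a charge of -0.28 e on C8 at the transition state.

How high is the climb to this structure, and where does the step end? For the energies, barriers are counted from the reactant at its lowest located minimum; unless something else is named they are given in electronic energy, in the gas phase, at ωB97X-D/def2-SVP//B3LYP-D3(BJ)/def2-SVP. The calculation gives a barrier in electronic energy above the reactant at its lowest located minimum at ωB97X-D/def2-SVP//B3LYP-D3(BJ)/def2-SVP in the gas phase that comes to 50.9 kcal/mol. The step closes with a reaction energy of 5.2 kcal/mol in electronic energy between the reactant and the product, each at its lowest located minimum at ωB97X-D/def2-SVP//B3LYP-D3(BJ)/def2-SVP in the gas phase.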